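The forecaster could see the two structures, the bonds that change, the level and the medium. It could see no number of the calculation: no energy, no length, no bond order. The step in front of it is `CC(=O)[N:9]=[S@@:1](C(F)(F)F)[CH2:8][CH:3]=[CH2:6]>>CC(=O)[N:9]([CH2:6][CH:3]=[CH2:8])[S:1]C(F)(F)F`.

As drawn, from left to right, this step is a [2,3] rearrangement of an allyl sulfilimine to an N-allyl sulfenamide.

What is joined to what? In the reactant, sulfur S1 carries three groups: the trifluoromethyl group, the allyl chain through its methylene end C8, and the nitrogen N9, which is double-bonded to sulfur and bears the acetyl group. The chain runs from C8 through C3 to the terminal alkene carbon C6. On the product side, N9 is bonded to sulfur by a single bond, to the acetyl group and to C6. The drawing fixes the main events: C6-N9 forms and C8-S1 breaks. It also moves the double bond along the chain: C3-C8 rises to a double bond and C6-C3 drops to a single bond. Sulfur keeps N9 and the trifluoromethyl group on both sides of the arrow.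

What look should the transition state have, judged from the structures alone? The forecaster reasoned that the step would be clearly downhill. It expected the cyclic array of atoms to be well preorganised. From these two points the forecaster concluded that the transition state should be early.

What lengths should the two changing bonds have there? C8-S1 should be stretched only moderately, and C6-N9 should still be long.

And the barrier? The forecaster thought that the trifluoromethyl group would make sulfur strongly electron-poor and would weaken C8-S1. It reasoned that the electron-poor sulfur should lower the barrier slightly.

Now the calculation. By bond order is meant the Wiberg bond order in the IAO basis, by charge the IAO charge, at B3LYP-D3(BJ)/def2-SVP.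

What kind of path joins the two ends? The path runs in one stage. The transition state on it has a single imaginary frequency of 190i cm-1. C6-N9 makes up 65% of the stretching of the two forming and breaking bonds in the imaginary mode, and C8-S1 makes up 35% of the stretching of the two forming and breaking bonds in the imaginary mode.

What length does the bond to sulfur reach? The breaking bond starts out as C8-S1 measuring 1.92 Å at the reactant end of the path. The transition state has C8-S1 measuring 2.46 Å at the transition state. The forecast of 2.35 Å for C8-S1 was 0.11 Å too short, which counts as a hit.

And the bond to nitrogen? The forming bond ends up as C6-N9 measuring 1.47 Å at the product end of the path. On the way there, the transition state shows C6-N9 measuring 2.39 Å at the transition state. The forecast of 2.20 Å for C6-N9 was 0.19 Å too short.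

Where on the path does this structure stand? The transition state holds C6-N9 with a bond order of 0.23 and C8-S1 with a bond order of 0.35. C6-N9 stands at 23% of its change in bond order, and C8-S1 stands at 56% of its change in bond order. The two forming and breaking bonds have made 40% of their change in bond order on average. The blind forecast that the transition state would be early holds: the transition state is early. At the transition state, C6-N9 is less advanced than C8-S1.

What of the two carbon-carbon bonds of the allyl chain? The same structure has C3-C8 with a bond order of 1.42 at the transition state and C6-C3 with a bond order of 1.55.

Where does charge sit along the way? S1 carries 0.80 e on S1 at the reactant end of the path and then 0.53 e on S1 at the transition state. N9 shows -0.65 e on N9 at the reactant end of the path and then -0.57 e on N9 at the transition state. The methylene end C8 has -0.34 e on C8 at the reactant end of the path and then -0.24 e on C8 at the transition state.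

That leaves the energies, the last question. The level is ωB97M-V/def2-TZVP//B3LYP-D3(BJ)/def2-SVP in the gas phase and the energies are given in free energy (low modes after Grimme, 1 M), unless something else is named; a barrier is counted from the minimum at the reactant end of the path. The step as a whole comes with a reaction energy in free energy (low modes after Grimme, 1 M) between the minima at the two ends of the path at ωB97M-V/def2-TZVP//B3LYP-D3(BJ)/def2-SVP in the gas phase that comes to -25.0 kcal/mol. On the way the molecule has to cross a barrier of 16.6 kcal/mol in free energy (low modes after Grimme, 1 M) above the minimum at the reactant end of the path at ωB97M-V/def2-TZVP//B3LYP-D3(BJ)/def2-SVP in the gas phase. The blind forecast of 20.0 kcal/mol for the barrier in free energy (low modes after Grimme, 1 M) above the minimum at the reactant end of the path at ωB97M-V/def2-TZVP//B3LYP-D3(BJ)/def2-SVP in the gas phase was 3.4 kcal/mol too high.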